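`Fc1c(F)c(F)c(/[CH:3]=[S+:9]/[O-:6])c(F)c1F.CS[CH:4]=[CH2:2]>>CS[C@H:4]1[C@H:3](c2c(F)c(F)c(F)c(F)c2F)[S:9][O:6][CH2:2]1`

`Clc1ccccc1/[CH:3]=[S+:9]/[O-:6].CS[CH:4]=[CH2:2]>>CS[C@H:4]1[C@H:3](c2ccccc2Cl)[S:9][O:6][CH2:2]1`

As drawn, from left to right, either reaction is a 1,3-dipolar cycloaddition of a sulfine (a thiocarbonyl oxide) to an alkene.

The alkene is the same in both reactions: a methylthio group stands on C4, and C2 is the methylene end of the C4-C2 double bond. The sulfine core is shared as well: C3 carries one hydrogen and an aryl group and is double-bonded to S9, while S9, formally positive, is bonded to O6, formally negative. In the pentafluorophenyl member and the 2-chlorophenyl member alike, two bonds form: C3-C4 forms between the sulfine carbon and the alkene carbon bearing the methylthio group, and O6-C2 forms between the sulfine oxygen and the methylene end. No bond breaks as drawn; C3-S9 drops to a single bond, and C4-C2 drops to a single bond.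

The one group that differs stands directly on C3, an atom of the new C3-C4 bond. In the pentafluorophenyl member, fluorine occupies all five open ring positions. In the 2-chlorophenyl member, one chlorine stands on the ring carbon next to the one bonded to C3, and the other four positions carry hydrogen.

Each product is a saturated five-membered ring running through C3, S9, O6, C2 and C4, with the formal charges gone. C4 carries the methylthio group, C3 carries the aryl group of its member, and S9 is bonded to C3 and O6. Each product is drawn as one stereoisomer, with stereocentres at C3 and C4.

Both kinds of energy are computed on one set of geometries, optimised at B3LYP-D3(BJ)/def2-SVP, with the harmonic frequencies from there; both members' barriers are counted from the separated molecules; a gap is called only where it is larger than 1.0 kcal/mol; every barrier below is computed at B3LYP-D3(BJ)/def2-SVP in the gas phase; a zero-point-corrected energy holds the electronic energy and the zero-point energy of the harmonic vibrations. The members are compared by their exo transition states, and the endo ones are left out. In electronic energy, the pentafluorophenyl member has a barrier of 11.0 kcal/mol and the 2-chlorophenyl member one of 9.2 kcal/mol; between the two lies a gap of 1.8 kcal/mol, the 2-chlorophenyl member being the lower. For the pentafluorophenyl member the barrier in the zero-point-corrected energy is 12.4 kcal/mol, for the 2-chlorophenyl member it is 10.8 kcal/mol, a gap of 1.6 kcal/mol with the 2-chlorophenyl member as the lower. The pentafluorophenyl member's barrier moves by +1.4 kcal/mol from electronic energy to the zero-point-corrected energy, the 2-chlorophenyl member's by +1.6 kcal/mol; the gap between the two, counted as the 2-chlorophenyl member's barrier less the pentafluorophenyl member's, changes from -1.8 kcal/mol to -1.6 kcal/mol, by 0.2 kcal/mol. Taking the counted pairs of the class together, 436 pairs of 356 reactions, a gap moves by 0.1 kcal/mol in the median where a barrier moves by 1.5 kcal/mol (sizes alone), and by 0.3 kcal/mol or less in eight pairs of ten; counted over the 297 pairs whose gap is called in electronic energy: the same order in the zero-point-corrected energy in 288, the other order in none, too close to call in 9; this pair is among those counted. Turning to a further pair of the class, the gap in electronic energy stands for the gap in the zero-point-corrected energy, give or take 0.3 kcal/mol in eight cases of ten; against a gap's 0.1 kcal/mol, a barrier's own median move is 1.5 kcal/mol: twice as much or more; these numbers leave aside how near the harmonic treatment comes to the truth. The gap of this pair moves by 0.2 kcal/mol, which lies within the 0.3 kcal/mol that covers eight cases of ten; the order of the two holds, with the 2-chlorophenyl member the lower in electronic energy as in the zero-point-corrected energy.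

How often such an estimate holds was counted on some computed cases of the class; for further cases it may hold less often.

The def2-SVP basis is too small for the bonds of oxidised sulfur. Outside that comparison, on the same geometries, the more reliable ωB97M-V/def2-TZVP gives electronic barriers of 22.6 kcal/mol for the pentafluorophenyl member and 20.7 kcal/mol for the 2-chlorophenyl member.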